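The bonds at stake can be read from the reaction as drawn: `COC(=O)[N-:5]/[N+:9](C)=[N:6]/C.c1cc([C:4]#[CH:1])co1>>COC(=O)[N:5]1[N:9](C)[N:6](C)[C:4](c2ccoc2)=[CH:1]1`. The step drawn here, read from left to right, is a 1,3-dipolar cycloaddition of an azimine to an alkyne. Two bonds form, N6-C4 and N5-C1, and none breaks outright. N6-N9 drops to a single bond and C4-C1 drops to a double bond, while N9-N5 is drawn single on both sides of the arrow. The azimine `C/[N:6]=[N+:9](\C)[N-:5]C(=O)OC` is an open chain of three nitrogens, N5, N9 and N6. N9, the central atom, carries a formal positive charge and a methyl group. N5 carries the formal negative charge and a methoxycarbonyl group, whose carbonyl carbon is bonded directly to N5. N6 is the other end of the chain: it has the double bond to N9 and bears a methyl group. The alkyne `[CH:1]#[C:4]c1ccoc1` has its triple bond between two differently substituted carbons: C1 bears one hydrogen and C4 bears a furan ring. That ring has five atoms, one oxygen and four carbons, and C4 is attached at a ring carbon with no bond to the oxygen. The pairing as drawn joins N6 to the furan-bearing C4 and N5 to the hydrogen-bearing C1. At the saddle point the reacting atoms N5, N9, N6, C4 and C1 form a ring of five atoms. The product `COC(=O)[N:5]1[CH:1]=[C:4](c2ccoc2)[N:6](C)[N:9]1C` holds a new five-membered ring of three nitrogens and two carbons, with no formal charges left; C4 now bears the furan ring and N6, and C1 bears its hydrogen and N5. Counted from the separated molecules: electronic energies, gas phase, geometries from B3LYP-D3(BJ)/def2-SVP throughout. From M06-2X/def2-TZVP to ωB97M-V/def2-TZVP this step's barrier goes from 12.5 kcal/mol to 11.5 kcal/mol: by -1.0 kcal/mol. In its class, 255 steps computed alike, the same change comes to -0.9 kcal/mol in the median and to between -1.7 kcal/mol and -0.2 kcal/mol in eight of ten: this step lies inside that span. For a next step of this class computed alike: add the class's median to the barrier at M06-2X/def2-TZVP and allow for 0.8 kcal/mol: so near the sum came to the barrier at ωB97M-V/def2-TZVP in eight of ten or more of these steps. Tried on this step: 11.6 kcal/mol expected, 11.5 kcal/mol found at ωB97M-V/def2-TZVP: off by 0.1 kcal/mol, inside the allowance.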